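How far along its path does the saddle point of this step lie, and where does that stand among the steps of its kind?

At the reactant end of the path, before any bond has started to change, the two molecules are those on the left of this reaction: `COC(=O)[CH:8]=[N+:2]=[N-:1].CN(C)C(=O)[C:9]#[N:3]>>COC(=O)[C@@H:8]1[N:2]=[N:1][N:3]=[C:9]1C(=O)N(C)C`. The first molecule is a diazo compound, built on a chain of three atoms: C8, N2 and N1. C8 carries one hydrogen and the methyl ester group, whose carbonyl carbon is bonded directly to C8. C8-N2 is drawn as a double bond and N2-N1 as a double bond too, with a formal plus charge on N2 and a formal minus charge on N1. N1 is the terminal atom of the chain and bears no further group. The second molecule is a nitrile. Its carbon, C9, is joined by a triple bond to N3, a terminal atom that also bears no further group. The other neighbour of C9 is the carbonyl carbon of the dimethylamide group.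

The step drawn here, read from left to right, is a 1,3-dipolar cycloaddition of a diazo compound to a nitrile.

Reading across the arrow, two bonds form: C8-C9 between the two carbons, and N1-N3 between the two terminal nitrogens. Each of them joins an end of the three-atom chain to an end of the triple bond, so a ring closes in the product, running from C8 through N2, N1, N3 and C9 back to C8. C8-N2 drops to a single bond. C9-N3, a triple bond on the left, is a double bond on the right. N2-N1 is drawn as a double bond on the right as well, and the formal charges are gone from the drawing. In the product C8 has four different neighbours, namely hydrogen, the ester group, N2 and C9, and it is drawn as a stereocentre of one configuration. C9 has the dimethylamide group, C8 and N3 as its neighbours. Each carbon of the new bond C8-C9 thus carries a carbonyl group directly: the ester on C8, the amide on C9. The new bond N1-N3 links two nitrogens that bear nothing but ring atoms.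

How far a bond has come means the share that it has made of its change in Wiberg bond order between the path's two ends; energies are electronic, at B3LYP-D3(BJ)/def2-SVP, in the gas phase, counted from the complex of the two partners. 27.7 kcal/mol is the barrier, +5.3 kcal/mol the reaction energy. The saddle point has C8-C9 at 1.92 Å (bond order 0.46) and N1-N3 at 2.31 Å (bond order 0.29). The 61 steps of its class, computed alike, have a median of 33% for how far the two forming bonds have come at the saddle point, and eight of ten lie between 29% and 38%; here it is 38% on the mean: this step lies at the upper edge of that span, within a point of its end. Up to a reaction energy of -9.4 kcal/mol, their median, these steps make up the more downhill half, with saddle points at a median of 31%; the other half at 36%: in this class the bonds have come less far at the saddle points of the more downhill steps; this step is of the less downhill half. Beside two other classes computed alike, from the most downhill on, each with its median reaction energy and the median of how far the bonds have come at its saddle points: 126 steps of the kind a 1,3-dipolar cycloaddition of an azomethine imine to an alkene: -37.4 kcal/mol, 31%; this step's own class, 61 steps: -9.4 kcal/mol, 33%; 59 steps of the kind a loss of dinitrogen from a diazirine to a carbene: +3.0 kcal/mol, 39%. Of every 100 steps of this step's class 57 have the bond in C8-C9's place further along at the saddle point, 0 the one in N1-N3's place, and in 43 the two are level or no call can be made; in this step C8-C9 is the further along. On a next step of this step's class allow for 5 points to either side of the class's median: eight of ten or more of its steps lie within that; less far the more downhill that next step is. At the more reliable ωB97M-V/def2-TZVP the median reaction energy for the loss of dinitrogen from a diazirine to a carbene would be about -2 kcal/mol in place of +3.0 kcal/mol, so over half of the steps counted for it are downhill, not uphill.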